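The bonds to be made and broken can be read from the labelled reaction `C/[CH:1]=[CH:2]\N.C=[CH:8][NH2:4]>>C=[CH:8][CH:1](C)[CH:2](N)[NH2:4]`: C1-C8 and C2-N4 form, and N4-C8 breaks. The steps of one class all share one pattern of changing bonds between the same elements; in this step a carbon-carbon bond forms, a carbon-nitrogen bond forms, a carbon-nitrogen bond breaks and a carbon-carbon double bond becomes a single bond; the members are steps that start from two molecules, taken from a public data set and computed anew. For the class it counts which bonds change and which of them share an atom, nothing else in the molecules; no member has more than 10 non-hydrogen atoms.

Each of the two molecules is a small open-chain amine with its nitrogen on a carbon of a double bond. In `C/[CH:1]=[CH:2]\N` the double bond joins C1 and C2. C1 carries a methyl group and one hydrogen; C2 carries an amino group and one hydrogen, and as drawn the methyl and amino groups stand on the same side of the double bond. In `C=[CH:8][NH2:4]` the nitrogen N4 bears two hydrogens and sits on C8, which carries one hydrogen and is doubly bonded to a methylene end. C2-C1 drops to a single bond. At the saddle point the reacting atoms C1, C2, N4 and C8 form a ring of four atoms. In the product `C=[CH:8][CH:1](C)[CH:2](N)[NH2:4]`, C1 bears the methyl group, one hydrogen and a vinyl group whose inner carbon is C8, and C2 bears one hydrogen and two amino groups, one of them through N4.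

Counted from the separated molecules: electronic energies, gas phase, geometries from B3LYP-D3(BJ)/def2-SVP throughout. 62.0 kcal/mol at B3LYP/def2-SVP, 55.8 kcal/mol at B3LYP-D3(BJ)/def2-SVP: this step's barrier moves by -6.2 kcal/mol between the two. Among the 217 steps of its class computed alike the median move is -7.1 kcal/mol; between -9.3 kcal/mol and -5.9 kcal/mol lie eight of ten: this step lies inside that span. A next step of this class computed alike: its barrier at B3LYP/def2-SVP plus the class's median, give or take 2.2 kcal/mol, is what to expect at B3LYP-D3(BJ)/def2-SVP: it held in eight of ten or more of these steps. Taken as it is, this step's barrier at B3LYP/def2-SVP misses the one at B3LYP-D3(BJ)/def2-SVP by 6.2 kcal/mol; adding the median gives 54.9 kcal/mol and leaves 0.9 kcal/mol: within the allowance. This step is itself among the 217 steps counted.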